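`CCC(=O)[C:1]#[N+:7][S-:4].CC(C)(C)[C:5]#[CH:8]`

Bonds to make: C1-C5 and S4-C8, both between the two molecules of `CCC(=O)[C:1]#[N+:7][S-:4].CC(C)(C)[C:5]#[CH:8]>>CCC(=O)[c:1]1[n:7][s:4][cH:8][c:5]1C(C)(C)C`. The step drawn here, read from left to right, is a 1,3-dipolar cycloaddition of a nitrile sulfide to an alkyne. On the left, the nitrile sulfide has a chain of three atoms: C1 is triple-bonded to N7, which carries the formal plus charge, and N7 is singly bonded to S4, which carries the formal minus charge. C1 also bears the carbonyl carbon of a propanoyl group. The partner is a terminal alkyne, tert-butylacetylene: C8 carries one hydrogen, and C5 carries the tert-butyl group. The product is a single neutral molecule, an isothiazole, with a five-membered ring and no formal charges. Its ring runs C1, N7, S4, C8, C5. In the product, S4 is bonded to C8, the carbon with the hydrogen, and C1 is bonded to C5, the carbon with the tert-butyl group. The propanoyl and tert-butyl groups therefore stand on neighbouring ring carbons. No bond is gone outright: C1-N7 and C5-C8 are drawn as triple bonds in the reactants and as ring bonds in the product. One set of geometries, optimised at B3LYP-D3(BJ)/def2-SVP, serves both levels; all energies are electronic energies in the gas phase; each reaction energy is taken between the separate, relaxed molecules of the two sides. This step's reaction energy is -82.5 kcal/mol at M06-2X/def2-TZVP and -88.9 kcal/mol at ωB97M-V/def2-TZVP: the reaction energy shifts by -6.4 kcal/mol. In this class, with 396 steps counted, the same change of level shifts the reaction energy by -6.8 kcal/mol in the median, by -7.8 kcal/mol to -5.9 kcal/mol in eight of ten; this step is among those counted and lies inside that span. With a further step of this class in hand, take 6.8 kcal/mol off its reaction energy at M06-2X/def2-TZVP to estimate the one at ωB97M-V/def2-TZVP, give or take 1.0 kcal/mol (how far the span above reaches from its median); it is the shift's spread that the margin measures: how near either level comes to the true value is another matter. For this step the rule yields -82.5 kcal/mol less 6.8 kcal/mol, that is -89.3 kcal/mol; the calculation at ωB97M-V/def2-TZVP has -88.9 kcal/mol; 0.4 kcal/mol apart, inside the margin.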